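Let us put the step on the board and read it: `Cc1cc(-c2cc(F)cc(F)c2)c[n:3][c:4]1[N:6]=[N+:9]=[N-:8]>>Cc1cc(-c2cc(F)cc(F)c2)c[n:3]2[c:4]1[n:6][n:9][n:8]2`. The six-membered ring carries the azide chain on C4, and C4 is bonded directly to the ring nitrogen N3. On the other side of C4, the neighbouring ring carbon bears the methyl group. The difluorophenyl group stands farther off, with one ring carbon between it and N3. Along the chain, N6 is bound to C4, N9 is in the middle and N8 is at the free end.

As drawn, from left to right, this step is an azide-tetrazole ring closure.

As drawn, one bond has to form, N3-N8, and none has to break. That link closes a ring through N3, C4, N6, N9 and N8. The product therefore has a five-membered ring fused to the original six-membered ring.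

Before we look at any numbers, let us take up a blind forecast made from these structures. The forecaster reasoned that the azide needed only a rotation toward N3 and a bending as N8 approached. The methyl group should push the azide toward N3. The difluorophenyl group should make the lone pair on N3 less available and should raise the barrier. The forecaster argued that lost rotation would add an entropic penalty to the free-energy barrier. The forecaster pictured the forming bond as still long at the saddle point.

Now we go to the transition state and ask about the distance between the two atoms that must meet. The optimised structure has N3-N8 measuring 1.98 Å at the transition state, against N3-N8 measuring 1.35 Å at the product end of the path. On this distance, the blind forecast of 2.00 Å for N3-N8 at the transition state turned out 0.02 Å too long, which counts as a hit.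

How far have the bonds changed at that point? We need a convention here: bond orders are Wiberg bond orders in the IAO basis and charges are IAO charges, at B3LYP-D3(BJ)/def2-SVP. N3-N8 has covered 37% of the way to its product bond order at the transition state, with a bond order of 0.45 for N3-N8. The two neighbouring bonds on our board carry a bond order of 1.18 for C4-N6 and a bond order of 2.10 for N9-N8. Placing this point on the path, the saddle point is early. We also ask whether anything stands between the two ends, and the path has a single stage.

What happens to the charge on the two atoms that meet? At the ring atom, the calculation places N3 with a charge of -0.31 e at the reactant end of the path and N3 with a charge of -0.17 e at the transition state. At the free end of the chain, we have N8 with a charge of -0.13 e at the reactant end of the path and N8 with a charge of -0.07 e at the transition state.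

Only now do we ask how high the climb is, and we fix our terms: here the level is ωB97M-V/def2-TZVP//B3LYP-D3(BJ)/def2-SVP in the gas phase, energies are told in free energy (low modes after Grimme, 1 M) and a barrier is measured from the minimum at the reactant end of the path, save where something else is named. For this ring closure, the calculation gives a 19.9 kcal/mol barrier at ωB97M-V/def2-TZVP//B3LYP-D3(BJ)/def2-SVP in the gas phase, in free energy (low modes after Grimme, 1 M), above the minimum at the reactant end of the path. The blind forecast of 22.0 kcal/mol for the barrier in free energy (low modes after Grimme, 1 M) above the minimum at the reactant end of the path at ωB97M-V/def2-TZVP//B3LYP-D3(BJ)/def2-SVP in the gas phase turned out 2.1 kcal/mol too high.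

Where does the step end? Between reactant and product, we arrive at a -3.2 kcal/mol reaction energy at ωB97M-V/def2-TZVP//B3LYP-D3(BJ)/def2-SVP in the gas phase, in free energy (low modes after Grimme, 1 M), between the minima at the two ends of the path.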